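Which bonds have to be made and broken in `C[N-:5][N+:4]#[C:8]C(F)(F)F.Fc1cccc(C[C:6]#[CH:9])c1>>C[n:5]1[n:4][c:8](C(F)(F)F)[c:6](Cc2cccc(F)c2)[cH:9]1`? C8-C6 and N5-C9 are the two bonds that form, and no bond has to break outright: every atom of the two reactants stands in the product.

As drawn, from left to right, this step is a 1,3-dipolar cycloaddition of a nitrile imine to an alkyne.

What does each reactant bring to these bonds? In `C[N-:5][N+:4]#[C:8]C(F)(F)F`, N5 carries the methyl group and a negative formal charge, N4 carries a positive one, and C8, triply bonded to N4, carries the trifluoromethyl group. In `[CH:9]#[C:6]Cc1cccc(F)c1`, C6 and C9 are the two ends of a triple bond: C6 bears the methylene group linked to the fluorophenyl ring, and C9 bears hydrogen. In the product, `C[n:5]1[cH:9][c:6](Cc2cccc(F)c2)[c:8](C(F)(F)F)[n:4]1`, the atoms N5, N4, C8, C6 and C9 make up the ring.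

Where do the structures come from? The saddle point and the minima on both sides were optimised at B3LYP-D3(BJ)/def2-SVP, and at the saddle point the reacting atoms form a ring of five atoms. Every other level here is a single point on those structures.

How far does the barrier shift on going from the geometry's own level to each of the others? What follows is electronic energy at B3LYP-D3(BJ)/def2-SVP in the gas phase wherever nothing else is named, with each barrier counted from the complex of the two partners. The single point with the same basis set comes first: set against B3LYP-D3(BJ)/def2-SVP, PBE0-D3(BJ)/def2-SVP//B3LYP-D3(BJ)/def2-SVP moves the barrier, counted from the complex of the two partners, by 1.0 kcal/mol, which counts as about the same, both in electronic energy in the gas phase. Next comes the level that differs in both functional and basis set: set against B3LYP-D3(BJ)/def2-SVP, ωB97M-V/def2-TZVP//B3LYP-D3(BJ)/def2-SVP raises the barrier, counted from the complex of the two partners, by 1.9 kcal/mol, both in electronic energy in the gas phase.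

How high is the barrier itself at each level? One set of structures, the saddle point and the minima on both sides as optimised at B3LYP-D3(BJ)/def2-SVP, gives a barrier in electronic energy above the complex of the two partners in the gas phase of 11.3 kcal/mol at B3LYP-D3(BJ)/def2-SVP, 10.3 kcal/mol at PBE0-D3(BJ)/def2-SVP and 13.2 kcal/mol at ωB97M-V/def2-TZVP.

What separates the two ends of the path? The calculation gives a -108.5 kcal/mol reaction energy at B3LYP-D3(BJ)/def2-SVP in the gas phase, in electronic energy, between the minima at the two ends of the path. The first single point yields a -120.2 kcal/mol reaction energy at PBE0-D3(BJ)/def2-SVP//B3LYP-D3(BJ)/def2-SVP in the gas phase, in electronic energy, between the minima at the two ends of the path. The second one yields a -111.7 kcal/mol reaction energy at ωB97M-V/def2-TZVP//B3LYP-D3(BJ)/def2-SVP in the gas phase, in electronic energy, between the minima at the two ends of the path.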